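Start with the groups around the reacting atoms, as drawn in `C/[CH:2]=[C:7](\O)[C:8](=[O:9])[O:1]N>>C[C@@H:2]([O:1]N)[C:7](O)=[C:8]=[O:9]`. A class here gathers steps in which the same bonds change; in this step a carbon-oxygen bond forms, a carbon-oxygen bond breaks, a carbon-carbon single bond becomes a double bond and a carbon-carbon double bond becomes a single bond; its fellow members are steps that start from one molecule, from two public data sets, recomputed here. Of a structure only the changing bonds, and which of them have an atom in common, decide on membership; 10 non-hydrogen atoms is the largest member's size. The reactant is a single open-chain molecule. C2 carries a methyl group and one hydrogen and is joined by a double bond to C7. C7 carries a hydroxyl group, and its remaining bond goes to C8, the carbon of an ester-type carbonyl group with O9 as its carbonyl oxygen. C8 also holds O1, and O1 carries an amino group, with the nitrogen bonded straight to that oxygen. O1 is the atom that changes partners: the new C2-O1 bond forms and the C8-O1 bond breaks. C7-C2 drops to a single bond, and C8-C7 rises to a double bond. At the saddle point four of the five labelled atoms form a ring, and O9 lies outside it. The product is a ketene, with C8 doubly bonded to both C7 and O9, and C2 is now a stereocentre bearing the methyl group, a hydrogen, C7 and O1 with its amino group. On geometries from B3LYP-D3(BJ)/def2-SVP throughout: electronic energies in the gas phase, with barriers from the minimum at the reactant end of the path. This step's barrier reads 66.8 kcal/mol at B3LYP/def2-SVP and 65.9 kcal/mol at B3LYP-D3(BJ)/def2-SVP, a move by -0.9 kcal/mol. For that change the class's median is -0.4 kcal/mol over 302 steps computed alike; eight of ten lie between -1.1 kcal/mol and +0.2 kcal/mol; this step lies inside that span. A small median move, -0.4 kcal/mol: the allowance is what to mind; what carries over to a next step computed alike is the barrier at B3LYP/def2-SVP plus the class's median, with an allowance of 0.7 kcal/mol, as an estimate of the barrier at B3LYP-D3(BJ)/def2-SVP: the sum lay that near in eight of ten or more of the steps counted. Left as it stands, this step's 66.8 kcal/mol at B3LYP/def2-SVP lies 0.9 kcal/mol from its barrier at B3LYP-D3(BJ)/def2-SVP; adding the median gives 66.4 kcal/mol and leaves 0.5 kcal/mol: within the allowance. This step is itself among the 302 steps counted.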